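The forecaster had the drawn structures, the list of bonds that change, the level and the medium. It had no geometry, no energy and no bond order from the calculation. The reactant is `C[O:7][C:4](=O)[N:6]=[C:1]=N` and the product is `[H]/N=[C:1](\[N:6]=[C:4]=O)[O:7]C`.

What do the drawings alone say? The methoxy oxygen O7 sits on the carbonyl carbon C4 in the reactant and on C1 in the product. C1-O7 forms and O7-C4 breaks. N6 joins C4 and C1 on both sides of the arrow. The reacting atoms O7, C4, N6 and C1 close a ring of four atoms at the transition state.

How high should the climb be? The forecaster reasoned that the migrating oxygen brings its own lone pairs, so that the orbital constraint on a carbon shift of this kind would be relaxed. It reasoned that C1 would be open to attack by the neighbouring oxygen. Against this the forecaster argued that the angles at N6 and O7 would have to close up in so small a ring. It thought that two carbon-oxygen bonds would be part made and part broken at once, and that no acid or base would help a neutral molecule. A barrier between easy and prohibitive was what it expected.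

Where should the saddle point lie? The forecaster judged that the exchange of functional groups would cost or pay little in energy, so that the transition state should be central. It pictured O7 about midway between the two carbons. The breaking bond was thought to carry some double-bond character from the ester linkage, so that it should stay the tighter of the two. Both were expected to be stretched beyond ordinary single bonds.

Now the calculation, beginning with the course of the path: the path has a single stage. The optimised saddle point has a single imaginary frequency of 441i cm-1.

How long is the new bond there? The optimised structure shows a C1-O7 distance of 1.73 Å at the transition state, on the way to a C1-O7 distance of 1.34 Å at the product end of the path. For this bond, the blind forecast of 1.85 Å for C1-O7 at the transition state came out 0.12 Å too long, which counts as a hit.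

And the bond that is given up? It starts from an O7-C4 distance of 1.35 Å at the reactant end of the path. At the saddle point the calculation has an O7-C4 distance of 1.57 Å at the transition state. The forecast of 1.78 Å for O7-C4 came out 0.21 Å too long.

What does the motion across the saddle consist of? In the calculation, of the stretching of the two forming and breaking bonds in the imaginary mode, C1-O7 makes up 69%.

How high is the barrier? On the convention for the energies, what follows is electronic energy at ωB97M-V/def2-TZVP on geometries from B3LYP-D3(BJ)/def2-SVP in the gas phase wherever nothing else is named, with each barrier counted from the minimum at the reactant end of the path. Across the three functionals, the barrier in electronic energy above the minimum at the reactant end of the path in the gas phase, always with the saddle point and the minima on both sides as optimised at B3LYP-D3(BJ)/def2-SVP, comes to 35.8 kcal/mol at B3LYP-D3(BJ)/def2-SVP, 37.0 kcal/mol at M06-2X/def2-TZVP and 34.2 kcal/mol at ωB97M-V/def2-TZVP. On the height of the climb, the blind forecast of 32.0 kcal/mol for the barrier in electronic energy above the minimum at the reactant end of the path at ωB97M-V/def2-TZVP//B3LYP-D3(BJ)/def2-SVP in the gas phase came out 2.2 kcal/mol too low. Between the two ends the calculation finds a reaction energy of -6.0 kcal/mol in electronic energy between the minima at the two ends of the path at ωB97M-V/def2-TZVP//B3LYP-D3(BJ)/def2-SVP in the gas phase. At this level the exchange runs further downhill than the forecaster's guess that it would cost or pay little.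

How far have the bonds come at the top? A word on the quantities used: the charges are IAO charges and the bond orders are of Wiberg's kind, in the IAO basis, at B3LYP-D3(BJ)/def2-SVP. The saddle point carries a C1-O7 bond order of 0.49 at the transition state and an O7-C4 bond order of 0.65. The two bonds of N6 stand at a C1-N6 bond order of 1.34 and an N6-C4 bond order of 1.28. In terms of progress, C1-O7 has covered 45% of the way to its product bond order, and O7-C4 has covered 39% of the way to its product bond order. The same analysis yields a synchronicity of 0.93 at the transition state, and on average the two forming and breaking bonds stand at 42% of their change in bond order at the transition state. Concerning the place of the saddle point on the path, the blind forecast that the transition state would be central holds: this is a central transition state.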